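On seeing `N#CC[N:9]=[N+:8]=[N-:4].Fc1cc(F)cc([C:3]#[CH:6])c1>>N#CC[n:9]1[n:8][n:4][cH:6][c:3]1-c1cc(F)cc(F)c1`, the forecaster thought that this step should be intrinsically slow.

The step drawn here, read from left to right, is a 1,3-dipolar cycloaddition of an azide to an alkyne.

Partner A is `N#CC[N:9]=[N+:8]=[N-:4]`, which bears N4, N8 and N9, and partner B is `[CH:6]#[C:3]c1cc(F)cc(F)c1`, which bears C3 and C6.

How high should the barrier be? The forecaster reasoned that the electron-withdrawing cyanomethyl group on N9 would weaken the azide's ability to donate into the alkyne. It reasoned that the two fluorines on the aryl ring would make the alkyne a slightly better acceptor, but that the conjugating aryl group would also stabilise it. The forecaster argued that combining two molecules into one should add a further free-energy cost to the electronic barrier. In the product, the cyanomethyl group on N9 and the difluorophenyl group on C3 stand on neighbouring ring atoms. The forecaster expected that closeness to add to the barrier again.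

What should the two forming bonds look like at the transition state? The forecaster reasoned that N4-C6 would meet less resistance at the unsubstituted terminal carbon and should be the shorter of the two. It expected N9-C3 to stay the longer one because that bond would bring the substituted nitrogen against the aryl-bearing carbon.

Where on the path should the transition state lie? The forecaster reasoned that the strongly exergonic formation of the ring would place it before the midpoint, but that both forming bonds would already be well shortened from the separated molecules. It concluded that the transition state would be central.

Now the height of the climb. Unless something else is named, barriers are counted from the separated molecules and given in free energy (harmonic, 1 M), in the gas phase, at ωB97M-V/def2-TZVP//B3LYP-D3(BJ)/def2-SVP. As a first reading of the saddle point, the calculation gives a barrier that comes to 11.8 kcal/mol in electronic energy above the separated molecules at B3LYP-D3(BJ)/def2-SVP in the gas phase. The figure for the step as a whole is a barrier that comes to 27.9 kcal/mol in free energy (harmonic, 1 M) above the separated molecules at ωB97M-V/def2-TZVP//B3LYP-D3(BJ)/def2-SVP in the gas phase. The blind forecast of 31.0 kcal/mol for the barrier in free energy (harmonic, 1 M) above the separated molecules at ωB97M-V/def2-TZVP//B3LYP-D3(BJ)/def2-SVP in the gas phase proved 3.1 kcal/mol too high.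

Between the two ends of the step lies a -56.1 kcal/mol reaction energy in free energy (harmonic, 1 M) between the separate, relaxed molecules of the two sides at ωB97M-V/def2-TZVP//B3LYP-D3(BJ)/def2-SVP in the gas phase.

What does each partner pay to reach the saddle point? The electronic distortion energy of partner B at B3LYP-D3(BJ)/def2-SVP in the gas phase, 7.5 kcal/mol, is smaller than that of partner A, 19.5 kcal/mol. Once distorted, the two partners meet with an electronic interaction energy of -15.1 kcal/mol between the two distorted partners at the transition state at B3LYP-D3(BJ)/def2-SVP in the gas phase.

How long are the forming bonds at the saddle point? The optimised structure has an N9-C3 distance of 2.25 Å at the transition state. The forecast of 2.30 Å for N9-C3 proved 0.05 Å too long, which counts as a hit. The other forming bond stands at an N4-C6 distance of 2.11 Å. The forecast of 2.15 Å for N4-C6 proved 0.04 Å too long, which counts as a hit. The motion across the saddle point carries a single imaginary frequency of 441i cm-1, and of the stretching of the two forming bonds in the imaginary mode, N9-C3 makes up 37%.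

How far have the bonds come at that point? By bond order is meant the Wiberg bond order in the IAO basis, by charge the IAO charge, at B3LYP-D3(BJ)/def2-SVP. The two forming bonds show a bond order of 0.24 for N9-C3 at the transition state and a bond order of 0.34 for N4-C6. Within the partners themselves the structure has a bond order of 2.13 for N8-N4 and a bond order of 2.50 for C3-C6. On average the two forming bonds stand at 22% of their change in bond order. The blind forecast that the transition state would be central does not hold: this is an early transition state.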